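On the aryl ring of `c1(F)c(OC)[c:1]c(c([C@@H](N2C[C@@H](CC2)NC(OC(C)(C)C)=O)c2ccncc2)c1)OC[CH:6]=[CH2:3]>>CC(OC(N[C@@H]1CCN([C@@H](c2ccncc2)c2cc(F)c(OC)[c:1]3[C@@H:6]([CH2:3])COc32)C1)=O)(C)C`, C1 is the carbon drawn as a radical, and it carries no hydrogen. One neighbour of C1 bears the methoxy group, and the other bears the allyl ether oxygen. That oxygen is joined to a methylene group, which is joined in turn to C6, the inner carbon of the alkene; C3 is its terminal carbon. Elsewhere on the ring stand a fluorine and a methine carbon that holds a pyridine ring and the nitrogen of a pyrrolidine ring with a tert-butyl carbamate. The reaction is a five-membered ring closure by an aryl radical onto an allyl group. In the drawn structures the C6-C1 bond forms, C3-C6 falls to a single bond, and C3 appears as a radical methylene group outside the new ring. What separates C6 from C1 in the transition structure, and how far has C3-C6 lengthened there? The alkene has C3-C6 of length 1.32 Å at the path's start. The computation returns a C6-C1 distance of 2.30 Å at the saddle point, beside C3-C6 at 1.35 Å in the transition state. The new ring shows C6-C1 at 1.53 Å at the path's product end, and the radical methylene group has C3-C6 of length 1.49 Å at the product end. How high is the barrier, and where does the step finish in energy? For what comes next, values are gas-phase electronic energy, counted from the path's first minimum. OrbMol v2 (a neural network potential) produced both geometries and energies. The ring closure has a barrier that comes to 3.9 kcal/mol. The balance of the step is a reaction energy that comes to -31.3 kcal/mol between the two end minima. The barrier belongs to a single starting conformer. The potential approximates ωB97M-V/def2-TZVPD.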